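The bonds to be made and broken are read off the labelled atoms of the reaction: `CC(C)(OC(F)(F)F)[C:1]#[CH:7].Cl[B:3](Cl)[Cl:4]>>CC(C)(OC(F)(F)F)/[C:1](=[CH:7]/[Cl:4])[B:3](Cl)Cl`. The step drawn here, read from left to right, is a haloboration of an alkyne, boron and the halogen adding to one side over four centres. Two bonds form, C1-B3 and C7-Cl4, and one breaks, B3-Cl4. Cl4 passes from B3 to C7. C1-C7 is a triple bond on the left and a double bond on the right. Two molecules stand on the left. One, `[CH:7]#[C:1]C(C)(C)OC(F)(F)F`, is a terminal alkyne: C7 carries one hydrogen, and C1 is bonded to a carbon that bears two methyl groups and an oxygen, which in turn bears a trifluoromethyl group. The other, `Cl[B:3](Cl)[Cl:4]`, is boron trichloride, with three chlorines on B3. One molecule stands on the right, the alkene `CC(C)(OC(F)(F)F)/[C:1](=[CH:7]/[Cl:4])[B:3](Cl)Cl`. In it C1 carries B3 and the carbon with the two methyl groups, and C7 carries Cl4 and a hydrogen. B3 bears two chlorines and C1, three substituents in all. As drawn, Cl4 and B3 lie on one side of the C1-C7 double bond, and the hydrogen on C7 shares its side with the carbon group on C1. Both levels are run on one set of geometries, from B3LYP-D3(BJ)/def2-SVP; all energies are electronic energies in the gas phase; a reaction energy is the difference between the separate, relaxed molecules of the two sides. This step's reaction energy reads -21.6 kcal/mol at B3LYP-D3(BJ)/def2-SVP and -17.4 kcal/mol at B3LYP-D3(BJ)/def2-TZVP; that is a shift of +4.2 kcal/mol. Among the 62 steps counted for this class, the median shift is +3.1 kcal/mol and eight of ten fall between +2.4 kcal/mol and +4.0 kcal/mol; this step, one of those counted, lies over that span. With a further step of this class in hand, add 3.1 kcal/mol to the value at B3LYP-D3(BJ)/def2-SVP, and the result estimates that step's reaction energy at B3LYP-D3(BJ)/def2-TZVP, give or take 0.9 kcal/mol, that span's farthest reach from its median; such a margin covers the move from one level to the other and says nothing of the error left at the second. Applied to this step, the rule turns -21.6 kcal/mol into -18.5 kcal/mol (plus 3.1 kcal/mol); the value computed at B3LYP-D3(BJ)/def2-TZVP is -17.4 kcal/mol, 1.1 kcal/mol away, outside the margin.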